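`CS(=O)(=O)[C:3]([CH:7]=[CH2:9])=[CH2:5].O=C[CH:6]=[CH2:8]>>CS(=O)(=O)[C:3]1=[CH:7][CH2:9][CH2:8][C@@H:6](C=O)[CH2:5]1`

`FC(F)(F)[C:3]([CH:7]=[CH2:9])=[CH2:5].O=C[CH:6]=[CH2:8]>>O=C[C@H:6]1[CH2:5][C:3](C(F)(F)F)=[CH:7][CH2:9][CH2:8]1`

Read from left to right, both reactions drawn here are of one class: each is a Diels-Alder reaction.

What stays the same in both reactions is the aldehyde partner and the carbon skeleton of the diene. The partner is acrolein: a formyl group on C6, and the double bond C8-C6 running out to the methylene end C8. The diene is a four-carbon chain, C5, C3, C7, C9, drawn with double bonds C3-C5 and C9-C7 on either side of the single bond C7-C3. In the methylsulfonyl member and in the trifluoromethyl member alike, two bonds form: C9-C8 and C5-C6. No bond breaks outright. C3-C5, C9-C7 and C8-C6 each drop to a single bond, and C7-C3 rises to a double bond. The one group that is changed sits on C3. In the methylsulfonyl member, C3 carries a sulfur with two oxygens and a methyl; in the trifluoromethyl member, it carries a carbon with three fluorines. Neither new bond ends on C3, and C3 stands directly next to C5, one end of C5-C6. Each product is a six-membered carbon ring, C3, C7, C9, C8, C6, C5, with its double bond at C3-C7, the changed group on C3, and the formyl group on C6, with C5 between those two carbons.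

Both members' barriers are counted from the separated molecules; a gap is called only where it is larger than 1.0 kcal/mol; all barriers here are electronic energies from one level, B3LYP-D3(BJ)/def2-SVP; one set of geometries, from the gas phase, serves both media.

In the gas phase one finds a barrier of 7.7 kcal/mol for the methylsulfonyl member and of 8.9 kcal/mol for the trifluoromethyl member; the gap is 1.2 kcal/mol, and the lower barrier is the methylsulfonyl member's.

In a conductor-like polarizable continuum model of acetonitrile the calculation gives 8.6 kcal/mol for the methylsulfonyl member and 9.7 kcal/mol for the trifluoromethyl member: the two lie 1.1 kcal/mol apart, and the methylsulfonyl member has the lower barrier.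

The barriers move by +0.9 kcal/mol for the methylsulfonyl member and by +0.8 kcal/mol for the trifluoromethyl member between the gas phase and the conductor-like model of acetonitrile: the gap (the trifluoromethyl member's barrier less the methylsulfonyl member's) goes from +1.2 kcal/mol to +1.1 kcal/mol and so moves by 0.1 kcal/mol.

Across 3,459 counted pairs of 3,704 reactions in this class, a gap moves by 0.4 kcal/mol in the median where a barrier moves by 0.8 kcal/mol (sizes alone), and by 1.0 kcal/mol or less in eight pairs of ten; counted over the 2,014 pairs whose gap is called in the gas phase: the same order in the conductor-like model of acetonitrile in 1,714, the other order in 3, too close to call in 297; this pair is one of those counted.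

For a further pair of this class, the gap in the conductor-like model of acetonitrile is estimated as the gap in the gas phase, plus or minus 1.0 kcal/mol in eight cases of ten; against a gap's 0.4 kcal/mol, a barrier's own median move is 0.8 kcal/mol: twice as much or more; these numbers leave aside how near the continuum model comes to the truth.

This pair's own move of the gap, 0.1 kcal/mol, lies within the 1.0 kcal/mol that covers eight cases of ten; the pair's order holds: the methylsulfonyl member has the lower barrier in the gas phase and in the conductor-like model of acetonitrile.

How often such an estimate holds was counted on some computed cases of the class; for further cases it may hold less often.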